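Which bonds have to be made and broken in `C[SiH:3](C)[C:5](c1cccc(C#N)c1)=[O:4]>>C[SiH:3](C)[O:4][C:5]c1cccc(C#N)c1`? Si3-O4 forms and Si3-C5 breaks.

The step drawn here, read from left to right, is a 1,2-shift of silicon from carbon to oxygen in an acylsilane.

What stands on the left? An acylsilane with a benzene ring on its carbonyl carbon: C5 holds O4 by a double bond and Si3 by a single bond, and its third neighbour is a ring carbon. Si3 bears two methyl groups and one hydrogen in addition to C5. The ring carries a cyano group meta to C5.

What stands on the right? A molecule in which O4 bridges Si3 and C5. C5-O4 drops to a single bond. C5 is drawn with two bonds, one to O4 and one to the ring carbon, and it bears no hydrogen: it is a carbene carbon.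

How do the reacting atoms differ across the arrow? O4 has one neighbour on the left and two on the right; C5 has three on the left and two on the right. Neither side carries a formal charge. Both sides hold the same atoms, so the product is an isomer of the reactant.

Each reaction energy is the difference between the reactant and the product, each at its lowest located minimum: what the product side has, less what the reactant side has; in this class one molecule becomes another; geometries, harmonic frequencies and energies are all computed at B3LYP-D3(BJ)/def2-SVP in the gas phase; free energies are for ideal gases at 298.15 K, each species at 1 atm. This step's reaction energy: 30.5 kcal/mol in electronic energy, 29.6 kcal/mol in free energy; the correction is -0.9 kcal/mol. By itself the entropy term is -0.2 kcal/mol: no molecule is gained or lost, so little free motion is traded for vibration or back; the rest of the correction, -0.7 kcal/mol, is zero-point energy and thermal enthalpy. Over all 14,077 computed steps in which one molecule becomes another, whatever their class, none larger than 26 non-hydrogen atoms, the corrections have their median at 0.0 kcal/mol; -1.7 kcal/mol to +2.8 kcal/mol holds four in five; where no class is known, nothing is added to the electronic reaction energy; keep a margin of 2.8 kcal/mol. The 105 steps counted for this class have their median correction at -0.8 kcal/mol, and four in five of the corrections lie between -1.5 kcal/mol and -0.1 kcal/mol; this step's own correction lies inside that range. With the class known, take 0.8 kcal/mol off a further step's electronic reaction energy to get the one in free energy, with a margin of 0.7 kcal/mol (how far that range reaches from its median); the margins told here describe the correction's spread, not the reaction energy's accuracy. Worked on this step, the rule by the count of molecules keeps 30.5 kcal/mol; computed: 29.6 kcal/mol; 0.9 kcal/mol apart, inside the count's margin of 2.8 kcal/mol. With the class known, 30.5 kcal/mol less 0.8 kcal/mol comes to 29.7 kcal/mol, which leaves 0.1 kcal/mol to the computed 29.6 kcal/mol, inside the class's margin of 0.7 kcal/mol; of the two the class's rule lands nearer.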